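`C[C:6](=O)[C:4](C)(N)[C:8](N)=[O:3]`

Four atoms make up the ring in which the bonds change at the saddle point: C6, C4, C8 and O3. In the reactant `C[C:6](=O)[C:4](C)(N)[C:8](N)=[O:3]` the acetyl carbon C6 is bonded to the quaternary carbon C4, which also carries a methyl group, an amino group and the amide carbon C8. The amide oxygen O3 is joined to C8 by a double bond. In the product `C[C:6](=O)[O:3]/[C:8](N)=[C:4](\C)N` the acetyl group stands on O3. Read from the drawn structures, C4-C6 breaks and C6-O3 forms. C4-C8 rises to a double bond, and C8-O3 drops to a single bond. The acetyl group thus passes from carbon to oxygen across the C4-C8 link, and the ketone and amide of the reactant become an ester of an enol that bears two amino groups.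

The saddle point and the minima on both sides of it were optimised at B3LYP-D3(BJ)/def2-SVP, and every other level enters as a single point on those structures. How high is the barrier of this acyl shift? How much does the number move when the level is changed? And what does the step cost between its two end points?

One convention comes in front of the energies: barriers are counted from the minimum at the reactant end of the path; unless something else is named they are given in electronic energy, in the gas phase, at B3LYP-D3(BJ)/def2-SVP. For the climb to the saddle point, keeping the structures of the saddle point and of the minima on both sides as B3LYP-D3(BJ)/def2-SVP gave them, the barrier in electronic energy above the minimum at the reactant end of the path in the gas phase is 57.3 kcal/mol at B3LYP-D3(BJ)/def2-SVP, 57.6 kcal/mol at M06-2X/def2-TZVP and 58.6 kcal/mol at ωB97M-V/def2-TZVP.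

The reaction energies are taken in the same order of levels. At the geometry's own level the calculation gives a reaction energy in electronic energy between the minima at the two ends of the path at B3LYP-D3(BJ)/def2-SVP in the gas phase that comes to 19.5 kcal/mol. The second level yields a reaction energy in electronic energy between the minima at the two ends of the path at M06-2X/def2-TZVP//B3LYP-D3(BJ)/def2-SVP in the gas phase that comes to 17.1 kcal/mol. From the third comes a reaction energy in electronic energy between the minima at the two ends of the path at ωB97M-V/def2-TZVP//B3LYP-D3(BJ)/def2-SVP in the gas phase that comes to 19.7 kcal/mol.

There remain the shifts of the barrier against the geometry's own level. Set against B3LYP-D3(BJ)/def2-SVP, M06-2X/def2-TZVP//B3LYP-D3(BJ)/def2-SVP moves the barrier, counted from the minimum at the reactant end of the path, by 0.3 kcal/mol, which counts as about the same, both in electronic energy in the gas phase. Set against B3LYP-D3(BJ)/def2-SVP, ωB97M-V/def2-TZVP//B3LYP-D3(BJ)/def2-SVP raises the barrier, counted from the minimum at the reactant end of the path, by 1.3 kcal/mol, both in electronic energy in the gas phase.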